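Notes to self, start with the groups at the reacting atoms. In `[CH2-:2][N+:8]#[C:6]c1ccccc1`, a phenyl group sits on C6, and the other end of the molecule is a methylene end, C2, with the formal negative charge, bonded to N8 with the formal positive charge. In `[CH:7]#[C:9]c1ccncc1`, C7 is the terminal alkyne carbon and carries one hydrogen, while C9 carries a pyridine ring, attached through the ring carbon opposite the ring nitrogen. With all labels in place, the step reads `c1ccc([C:6]#[N+:8][CH2-:2])cc1.c1cc([C:9]#[CH:7])ccn1>>c1ccc([C:6]2=[N:8][CH2:2][C:9](c3ccncc3)=[CH:7]2)cc1`. As drawn, from left to right, this step is a 1,3-dipolar cycloaddition of a nitrile ylide to an alkyne.

Two bonds form, both between the two molecules: C6-C7 links the phenyl-bearing carbon to the terminal alkyne carbon, and C2-C9 links the methylene end to the pyridine-bearing alkyne carbon. No bond is drawn as breaking. C7-C9, a triple bond on the reactant side, drops to a double bond. The carbon-nitrogen triple bond at C6 is drawn as a double bond on the product side, and the formal charges on N8 and C2 are gone. The product, `[CH:7]1=[C:9](c2ccncc2)[CH2:2][N:8]=[C:6]1c1ccccc1`, is one neutral molecule with a new five-membered ring made of four carbons and one nitrogen. As drawn, C7 with its hydrogen stands between the phenyl-bearing C6 and the pyridine-bearing C9.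

Throughout this class two molecules become one; both reaction energies are differences between the separate, relaxed molecules of the two sides, product side less reactant side; a single level serves throughout, B3LYP-D3(BJ)/def2-SVP in the gas phase, for geometries and harmonic frequencies too. A correction of +5.6 kcal/mol leads from this step's reaction energy of -94.9 kcal/mol in electronic energy to -89.3 kcal/mol with zero-point energy. Zero-point energy is what vibrations hold even at absolute zero; one molecule made from two has more vibrations than the two had together. Leaving the class aside and counting all 22,029 computed steps in which two molecules become one, none larger than 28 non-hydrogen atoms, +4.5 kcal/mol is the median correction, and from +3.4 kcal/mol to +5.6 kcal/mol lie four in five; a step of an unknown class can go by this: add 4.5 kcal/mol to its electronic reaction energy, give or take 1.1 kcal/mol. That count is mostly of cycloadditions, though, and a whole class of any kind can lie outside its margin. Set apart as this class, 296 counted steps show a median correction of +5.7 kcal/mol, with +5.4 kcal/mol to +6.4 kcal/mol for four in five; the step told here stands inside that range. The class's rule gives a further step's reaction energy with zero-point energy as its electronic reaction energy plus 5.7 kcal/mol, give or take 0.7 kcal/mol, as far as that range reaches from the median; such a margin covers the correction alone and says nothing of how accurate either reaction energy is. Here the rule by the count of molecules yields -90.4 kcal/mol and the calculation -89.3 kcal/mol: a gap of 1.1 kcal/mol, inside that rule's margin of 1.1 kcal/mol. By the class's rule the estimate is -94.9 kcal/mol plus 5.7 kcal/mol, or -89.2 kcal/mol: a gap of 0.1 kcal/mol to the computed -89.3 kcal/mol, inside that rule's margin of 0.7 kcal/mol; on this step the class's rule is the closer of the two.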